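As drawn, `O=[C:9]1[CH2:8][CH2:1][N:2]1c1ccc(Cl)cc1>>O=[C:9]=[N:2]c1ccc(Cl)cc1.[CH2:8]=[CH2:1]` places a carbonyl oxygen on C9 and a para-chlorophenyl ring on N2, and C8 and C1 are plain methylene carbons. The reactant is a beta-lactam, and its ring has four members. Going round that ring, the carbonyl carbon C9 is bonded to C8, C8 to C1, C1 to N2, and N2 back to C9. C9 and N2 form the amide link of the ring, C8 stands next to the carbonyl carbon, and C1 stands next to the nitrogen. The chlorine sits on the phenyl ring at the position opposite the carbon that bears N2, and neither the chlorine nor the phenyl ring carries a label.

The right-hand side holds two molecules: an aryl isocyanate, which contains N2, C9 and the oxygen, and ethylene, which is made of C8 and C1. Reading across the arrow, the ring opens at two opposite edges. C8-C9 breaks, and C1-N2 breaks. C8-C1 rises to a double bond, and N2-C9 rises to a double bond. C9 ends with two double bonds, one to its oxygen and one to N2, and N2 keeps its single bond to the phenyl ring. No hydrogen moves: C8 and C1 each hold their two hydrogens on both sides of the arrow. One neutral molecule splits into two neutral molecules, and no formal charge is drawn on any atom on either side. Read from right to left, the same drawing is the joining of ethylene to the N2-C9 double bond of the isocyanate.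

How high is the saddle point between the reactant and the two products? Each number in a solvent rests on single points at the gas-phase geometries, in electronic energy at B3LYP-D3(BJ)/def2-SVP, and is set against the gas phase; the barrier is counted from the minimum at the reactant end of the path; up to 0.5 kcal/mol counts as about the same. For this cleavage the calculation finds a barrier of 58.4 kcal/mol in the gas phase. Acetonitrile raises the barrier by 0.2 kcal/mol in the conductor-like model and raises it by 0.7 kcal/mol in SMD: the first counts as about the same as in the gas phase. Toluene raises the barrier by 0.1 kcal/mol in the conductor-like model and raises it by 0.8 kcal/mol in SMD: the first counts as about the same as in the gas phase. Acetonitrile and toluene leave the barrier about where the other does, 0.1 kcal/mol apart, both in the conductor-like model. The charges are IAO charges. The labelled atoms are the carbonyl carbon C9, the methylene carbons C8 and C1, and the nitrogen N2: at them C8-C9 breaks, C1-N2 breaks, C8-C1 rises to a double bond and N2-C9 rises to a double bond. At the transition state the labelled atoms bear 0.30 e more charge, signs aside, than at the reactant end of the path. In every 100 steps computed alike whose labelled atoms bear over 0.10 e more charge, signs aside, at the transition state, acetonitrile in the conductor-like model lowers the barrier in 62, raises it in 17 and leaves it about the same in 21: this step belongs to the 21 with about the same barrier; in SMD acetonitrile raises this step's barrier.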